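Start with the reacting atoms in `CCOC(=O)[C:1](/[CH:8]=[CH:3]\[CH:7]=[CH2:2])=[C:4]=O`. C4 is the central carbon of a ketene: it carries the oxygen, has a double bond to C1 and bears no hydrogen. C1 bears the ethyl ester group and also the carbon chain, joined through C8. That chain is a diene: C8 and C3 share a double bond, C7 and C2 share another, and C3-C7 between them is drawn single. C8, C3 and C7 each carry one hydrogen, and C2 is a methylene end with two.

Whole step as drawn: `CCOC(=O)[C:1](/[CH:8]=[CH:3]\[CH:7]=[CH2:2])=[C:4]=O>>CCOC(=O)[C:1]1=[CH:8][CH:3]=[CH:7][CH2:2][C:4]1=O`. As drawn, from left to right, this step is a six-electron ring closure of a dienylketene to a cyclohexa-2,4-dienone.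

C4-C2 forms and closes a six-membered ring. C4-C1 drops to a single bond. C8-C3 drops to a single bond, and C7-C2 drops to a single bond. C1-C8 rises to a double bond, and C3-C7 rises to a double bond. In the product `CCOC(=O)[C:1]1=[CH:8][CH:3]=[CH:7][CH2:2][C:4]1=O`, C4 is a ketone carbon bonded to C1 and C2, C2 is a ring methylene, and C1 is a ring alkene carbon bearing the ester group.

In this class one molecule passes through the saddle point; level, geometries and harmonic frequencies: B3LYP-D3(BJ)/def2-SVP; an ideal gas, 298.15 K, 1 atm; barriers count from the reactant at its lowest located minimum. To reach a free energy of activation the electronic barrier is corrected for zero-point energy, for thermal enthalpy and, through minus the temperature times its change, for entropy. This step's barrier goes from 11.1 kcal/mol in electronic energy to 13.1 kcal/mol in free energy: by +2.0 kcal/mol. The class is counted over 122 steps: their median correction is +1.3 kcal/mol, and four in five of them fall between +0.5 kcal/mol and +2.1 kcal/mol; the step told here lies inside that range. For a further step of the class: its electronic barrier plus 1.3 kcal/mol, margin 0.8 kcal/mol: enough in at least four of five counted steps. Applied here the rule yields 12.4 kcal/mol, the calculation 13.1 kcal/mol; that leaves 0.7 kcal/mol, which is inside the margin.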